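`Fc1c(F)c(F)c([N:5]=[N+:4]=[N-:1])c(F)c1F.C[C:6](C)=[CH:9][N+](=O)[O-]`

How high is the barrier of this step, and what exactly does "the barrier" mean? Let us take it slowly, from the drawing.

Look first at what sits on the reacting atoms. In the azide, N5 carries the pentafluorophenyl ring, N4 is the central nitrogen and N1 is the free end. In the alkene, C6 bears two methyl groups, and C9 bears one hydrogen and the nitro group. The step as drawn is `Fc1c(F)c(F)c([N:5]=[N+:4]=[N-:1])c(F)c1F.C[C:6](C)=[CH:9][N+](=O)[O-]>>C[C:6]1(C)[N:5](c2c(F)c(F)c(F)c(F)c2F)[N:4]=[N:1][C@H:9]1[N+](=O)[O-]`. Two bonds form, N5-C6 and N1-C9. C6-C9 drops to a single bond, and so does N5-N4. The product is a ring of five atoms.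

As drawn, from left to right, this step is a 1,3-dipolar cycloaddition of an azide to an alkene.

The forecaster reasoned that the nitro group would polarise the alkene and make C6 its electrophilic end. It mistook N1 for the nucleophilic end, which in an azide is the substituted nitrogen, here N5. On that mistaken premise, the forecaster judged the pairing of N1 with C9 and N5 with C6 to be electronically less natural. It expected the pentafluorophenyl ring to reduce the donor character of N1. It thought the two partners would be mismatched. The trisubstituted alkene should add to the cost of pyramidalising C6. The forecaster concluded that the barrier would lie above that of a simple azide and alkene. The forecaster reasoned that trading two pi bonds for two sigma bonds would make the step clearly downhill. It expected the lost conjugation of the nitro group to reduce that gain. It thought the quaternary C6 beside the aryl-bearing N5 would reduce it too.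

Now for the calculation. Here the level is ωB97M-V/def2-TZVP//B3LYP-D3(BJ)/def2-SVP in the gas phase, energies are told in electronic energy and a barrier is measured from the separated molecules, save where something else is named. The calculation finds a barrier of 16.8 kcal/mol at ωB97M-V/def2-TZVP//B3LYP-D3(BJ)/def2-SVP in the gas phase, in electronic energy, above the separated molecules. The blind forecast of 26.0 kcal/mol for the barrier in electronic energy above the separated molecules at ωB97M-V/def2-TZVP//B3LYP-D3(BJ)/def2-SVP in the gas phase lies 9.2 kcal/mol over the calculated value.

That answer depends on where the count starts. The partners also form a complex, the minimum at the reactant end of the path. From that minimum the climb comes to a barrier of 23.6 kcal/mol at ωB97M-V/def2-TZVP//B3LYP-D3(BJ)/def2-SVP in the gas phase, in electronic energy, above the complex of the two partners. Counted from the complex of the two partners the barrier in electronic energy at B3LYP-D3(BJ)/def2-SVP in the gas phase is 9.3 kcal/mol higher than counted from the separated molecules. The depth of the complex is no sharp number here: in a double-zeta basis close partners borrow each other's basis functions, and that lowers both the complex and the transition state by a few kcal/mol against the separated molecules.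

Now keep the structures and change the method. One set of structures, the saddle point and the minima on both sides as optimised at B3LYP-D3(BJ)/def2-SVP, gives a barrier in electronic energy above the separated molecules in the gas phase of 11.6 kcal/mol at B3LYP-D3(BJ)/def2-SVP, 16.3 kcal/mol at B3LYP-D3(BJ)/def2-TZVP, 20.5 kcal/mol at M06-2X/def2-TZVP, 16.4 kcal/mol at ωB97X-D/6-311+G(d,p) and 16.8 kcal/mol at ωB97M-V/def2-TZVP.

Each shift can also be read against the method that made the geometries. First, set against B3LYP-D3(BJ)/def2-SVP, B3LYP-D3(BJ)/def2-TZVP//B3LYP-D3(BJ)/def2-SVP raises the barrier, counted from the separated molecules, by 4.7 kcal/mol; both barriers are in electronic energy in the gas phase. Next, set against B3LYP-D3(BJ)/def2-SVP, ωB97X-D/6-311+G(d,p)//B3LYP-D3(BJ)/def2-SVP raises the barrier, counted from the separated molecules, by 4.8 kcal/mol; both barriers are in electronic energy in the gas phase. Then, set against B3LYP-D3(BJ)/def2-SVP, M06-2X/def2-TZVP//B3LYP-D3(BJ)/def2-SVP raises the barrier, counted from the separated molecules, by 8.9 kcal/mol; both barriers are in electronic energy in the gas phase.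

The medium comes last, with two continuum treatments for each of two solvents. At B3LYP-D3(BJ)/def2-SVP, in electronic energy, a conductor-like polarizable continuum model of acetonitrile in place of the gas phase raises the barrier, counted from the separated molecules, by 1.5 kcal/mol. At B3LYP-D3(BJ)/def2-SVP, in electronic energy, the SMD (solvation model based on density) continuum model of acetonitrile in place of the gas phase moves the barrier, counted from the separated molecules, by 0.2 kcal/mol: the two values count as about the same. At B3LYP-D3(BJ)/def2-SVP, in electronic energy, a conductor-like polarizable continuum model of toluene in place of the gas phase moves the barrier, counted from the separated molecules, by 0.9 kcal/mol: the two values count as about the same. At B3LYP-D3(BJ)/def2-SVP, in electronic energy, the SMD (solvation model based on density) continuum model of toluene in place of the gas phase moves the barrier, counted from the separated molecules, by 0.3 kcal/mol: the two values count as about the same.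

Finally, we come to where the step leads. The step ends with a -28.3 kcal/mol reaction energy at ωB97M-V/def2-TZVP//B3LYP-D3(BJ)/def2-SVP in the gas phase, in electronic energy, between the separate, relaxed molecules of the two sides. The blind forecast of -28.0 kcal/mol for the reaction energy in electronic energy between the separate, relaxed molecules of the two sides at ωB97M-V/def2-TZVP//B3LYP-D3(BJ)/def2-SVP in the gas phase lies 0.3 kcal/mol over the calculated value and counts as a hit. The path closes with a -21.6 kcal/mol reaction energy at ωB97M-V/def2-TZVP//B3LYP-D3(BJ)/def2-SVP in the gas phase, in electronic energy, between the minima at the two ends of the path. Beside it stands a -14.3 kcal/mol reaction energy at B3LYP-D3(BJ)/def2-SVP in the gas phase, in electronic energy, between the minima at the two ends of the path.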